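`CC(=O)OC[C:6]1=[CH:7][C@H:4](C)[S:8](=O)(=O)[CH2:9]1`

Same in both reactions: a five-membered ring of C4, S8, C9, C6 and C7, with a double bond between C6 and C7, a methyl group on C4 and two oxygens on S8. The two starting rings are `CC(=O)OC[C:6]1=[CH:7][C@H:4](C)[S:8](=O)(=O)[CH2:9]1` and `C[C@@H:4]1[CH:7]=[C:6]([Si](C)(C)C)[CH2:9][S:8]1(=O)=O`. In each, C4-S8 and C9-S8 break and sulfur dioxide leaves. C4-C7 rises to a double bond, C6-C9 rises to a double bond, and C7-C6 drops to a single bond, which leaves a diene.

The one change is the group on C6: acetoxymethyl in one member, trimethylsilyl in the other. C6 gains and loses no bond, yet two of the bonds that change order meet there. It is also joined to C9, and S8 stands two bonds away from it.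

What does a change at that position do to the barrier? Does it touch C9-S8, the bond next door, and does C4-S8, across S8, register it as well?

Unless something else is named, an energy here is an electronic energy at ωB97M-V/def2-TZVP on geometries from B3LYP-D3(BJ)/def2-SVP in the gas phase, and a barrier is counted from the reactant at its lowest located minimum. In the calculation, from the acetoxymethyl member to the trimethylsilyl member the barrier in electronic energy above the reactant at its lowest located minimum at ωB97M-V/def2-TZVP//B3LYP-D3(BJ)/def2-SVP in the gas phase goes up by 2.5 kcal/mol, from 30.7 kcal/mol to 33.2 kcal/mol. Worth keeping beside that: the barrier in electronic energy above the reactant at its lowest located minimum at B3LYP-D3(BJ)/def2-SVP in the gas phase for the acetoxymethyl member, 16.2 kcal/mol, is lower than that for the trimethylsilyl member, 18.8 kcal/mol.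

Now the two saddle points, bond by bond. The charges are IAO charges and the bond orders are of Wiberg's kind, in the IAO basis, at B3LYP-D3(BJ)/def2-SVP. Where does each saddle point stand between reactant and products? The transition state is central in both members.

C9 is the ring carbon joined to C6. How long is C9-S8 in each member? C9-S8 at the transition state of the trimethylsilyl member, 2.17 Å, is shorter than that bond at the transition state of the acetoxymethyl member, 2.22 Å. Then C4-S8, across S8 from C9: C4-S8 at the transition state of the acetoxymethyl member, 2.40 Å, is shorter than that bond at the transition state of the trimethylsilyl member, 2.46 Å. Side by side inside each member, C9-S8 at the transition state of the acetoxymethyl member, 2.22 Å, is shorter than C4-S8, 2.40 Å, and C4-S8 at the transition state of the trimethylsilyl member, 2.46 Å, is longer than C9-S8, 2.17 Å.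

What about the charges on the atoms that part company? The two members are about the same in the charge on C4, the charge on C9 and the charge on S8, all at the transition state.

Where does each step end, with the diene and sulfur dioxide apart? As computed, the reaction energy in electronic energy between the separate, relaxed molecules of the two sides at ωB97M-V/def2-TZVP//B3LYP-D3(BJ)/def2-SVP in the gas phase for the acetoxymethyl member, 17.7 kcal/mol, is lower than that for the trimethylsilyl member, 20.0 kcal/mol.

Does the barrier go along with the C4-S8 distance at the transition state here?

In this pair the lower barrier in electronic energy above the reactant at its lowest located minimum at ωB97M-V/def2-TZVP//B3LYP-D3(BJ)/def2-SVP in the gas phase goes with the shorter C4-S8 distance at the transition state.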